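Two bonds have to change in `FC(F)(F)O/[C:7]([CH:6]=[CH2:1])=[CH:2]/[CH:4]=[CH:9]\[CH3:10]>>FC(F)(F)O[C:7](=[CH:6]/[CH3:1])/[CH:2]=[CH:4]\[CH:9]=[CH2:10]`: H10-C1 forms and H10-C10 breaks.

Let us walk along the chain on the board. C10 is the methyl end, C1 is the methylene end, and the trifluoromethoxy group stands on C7. Between the two ends the double bonds have to move along: C10-C9 rises to a double bond, C9-C4 drops to a single bond, C4-C2 rises to a double bond, C2-C7 drops to a single bond, C7-C6 rises to a double bond, and C6-C1 drops to a single bond.

As drawn, from left to right, this step is a [1,7]-sigmatropic hydrogen shift.

So what do we want to know? How high is the saddle point, and from which zero do we count it? If we keep the geometries and change the level, where does the number go? Does a solvent model move it? And where does the step end?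

We start with a convention. Barriers are counted from the reactant at its lowest located minimum; unless something else is named they are given in electronic energy, in the gas phase, at ωB97M-V/def2-TZVP//B3LYP-D3(BJ)/def2-SVP. The calculation gives the step a barrier of 27.7 kcal/mol in electronic energy above the reactant at its lowest located minimum at ωB97M-V/def2-TZVP//B3LYP-D3(BJ)/def2-SVP in the gas phase.

Now the starting point. The path itself begins at a minimum of its own, and that minimum is a second zero for the same saddle point. From there we find a barrier of 22.9 kcal/mol in electronic energy above the minimum at the reactant end of the path at ωB97M-V/def2-TZVP//B3LYP-D3(BJ)/def2-SVP in the gas phase.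

Next comes the level of theory, with the geometries untouched. With the saddle point and the minima on both sides kept as optimised at B3LYP-D3(BJ)/def2-SVP, the barrier in electronic energy above the reactant at its lowest located minimum in the gas phase comes to 22.0 kcal/mol at B3LYP-D3(BJ)/def2-SVP, 20.4 kcal/mol at PBE0-D3(BJ)/def2-SVP, 25.8 kcal/mol at ωB97X-D/def2-TZVP and 27.7 kcal/mol at ωB97M-V/def2-TZVP.

Against the geometry's own level, we look at two shifts one at a time. Going from B3LYP-D3(BJ)/def2-SVP to PBE0-D3(BJ)/def2-SVP//B3LYP-D3(BJ)/def2-SVP, in electronic energy in the gas phase, lowers the barrier, counted from the reactant at its lowest located minimum, by 1.6 kcal/mol. In the same way, going from B3LYP-D3(BJ)/def2-SVP to ωB97X-D/def2-TZVP//B3LYP-D3(BJ)/def2-SVP, in electronic energy in the gas phase, raises the barrier, counted from the reactant at its lowest located minimum, by 3.8 kcal/mol.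

Last come the solvent models, taken in pairs. Going from the gas phase to a conductor-like polarizable continuum model of acetonitrile at B3LYP-D3(BJ)/def2-SVP, in electronic energy, moves the barrier, counted from the reactant at its lowest located minimum, by 0.4 kcal/mol, which counts as about the same, and going from the gas phase to the SMD (solvation model based on density) continuum model of acetonitrile at B3LYP-D3(BJ)/def2-SVP, in electronic energy, moves the barrier, counted from the reactant at its lowest located minimum, by 0.3 kcal/mol, which counts as about the same. For the other solvent, going from the gas phase to a conductor-like polarizable continuum model of toluene at B3LYP-D3(BJ)/def2-SVP, in electronic energy, moves the barrier, counted from the reactant at its lowest located minimum, by 0.2 kcal/mol, which counts as about the same, and going from the gas phase to the SMD (solvation model based on density) continuum model of toluene at B3LYP-D3(BJ)/def2-SVP, in electronic energy, moves the barrier, counted from the reactant at its lowest located minimum, by 0.0 kcal/mol, which counts as about the same.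

That leaves the end of the path. The step has a reaction energy in electronic energy between the minima at the two ends of the path at B3LYP-D3(BJ)/def2-SVP in the gas phase that comes to -0.7 kcal/mol. It also has a reaction energy in electronic energy between the minima at the two ends of the path at ωB97M-V/def2-TZVP//B3LYP-D3(BJ)/def2-SVP in the gas phase that comes to -0.7 kcal/mol.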